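The bonds to make and the bonds to give up can be read off this equation, with labels on the atoms that change: `CC[CH:2]=[C:5]=O.CC(C)[C:6](C)=[C:3]=O>>CC[C@H:2]1[C:5](=O)[C@:6](C)(C(C)C)[C:3]1=O`. As drawn, from left to right, this step is a [2+2] cycloaddition of two ketenes to a cyclobutane-1,3-dione. Two bonds have to be made, C2-C3 and C5-C6. Two others stay in place with a change of order: C2-C5 drops to a single bond, and C6-C3 drops to a single bond. Nothing is broken outright. No hydrogen moves, and each oxygen stays on its own carbon.

The left-hand molecule, `CC[CH:2]=[C:5]=O`, is ethylketene. Its C2 carries one hydrogen and an ethyl group, and its C5 is the carbonyl carbon, double-bonded to C2 on one side and to oxygen on the other. The second molecule, `C[C:6](=[C:3]=O)C(C)C`, is a ketene with two carbon groups at its substituted end and no hydrogen there: C6 carries a methyl group and an isopropyl group, and C3 is the carbonyl carbon. The pairing runs crosswise. The substituted end of each ketene bonds to the carbonyl carbon of the other molecule, C2 to C3 and C6 to C5.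

New in `CC[C@H:2]1[C:5](=O)[C@:6](C)(C(C)C)[C:3]1=O` is a four-membered carbon ring made of C2, C5, C6 and C3, with ketone groups at C5 and C3, opposite each other in the ring. C2 is now a ring carbon bearing the ethyl group and its hydrogen. C6 is a quaternary ring carbon bearing the methyl and isopropyl groups. The drawing gives a defined configuration at each of these two carbons.

The geometries come from B3LYP-D3(BJ)/def2-SVP; the barriers, electronic energies in the gas phase, count from the separated molecules. +4.5 kcal/mol: by so much this step's barrier moves from B3LYP-D3(BJ)/def2-SVP, 16.9 kcal/mol, to ωB97M-V/def2-TZVP, 21.4 kcal/mol. Its class, 99 steps computed alike, has a median of +4.6 kcal/mol for that change, with eight of ten from +3.6 kcal/mol to +5.9 kcal/mol: this step lies inside that span. A next step of this class computed alike: its barrier at B3LYP-D3(BJ)/def2-SVP plus the class's median, give or take 1.3 kcal/mol, is what to expect at ωB97M-V/def2-TZVP: it held in eight of ten or more of these steps. Held against this step: the sum, 21.5 kcal/mol, lies 0.1 kcal/mol from the barrier at ωB97M-V/def2-TZVP, 21.4 kcal/mol: inside the allowance.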